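The bonds at stake can be read from the step as drawn, `CC(C)C/[N:3]=[CH:6]/[N-:4][N+:9]#[C:2]C>>CC(C)C[n:3]1[c:2](C)[n:9][n:4][cH:6]1`. One new bond forms, C2-N3, and no bond is drawn as breaking. On the left stands an open chain of five atoms that runs from N3 through C6, N4 and N9 to C2. N3 carries the isobutyl group and is drawn double-bonded to C6, which bears a hydrogen. N4 has a formal negative charge, N9 has a formal positive charge, and C2 carries the methyl group. Joining the two ends of the chain gives a ring of five atoms, in which both formal charges are gone. In the drawing of the product, C6-N3 drops to a single bond and N4-C6 rises to a double bond. C2-N9, drawn triple in the reactant, becomes a bond of the ring.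

As drawn, from left to right, this step is a ring closure of an N-imidoyl nitrile imine to a 4H-1,2,4-triazole.

Three matters are open for this case. How high is the saddle point between the two minima? How much energy separates reactant and product? How far do these numbers differ from level to level? The discussion here concerns this one saddle point and the minima beside it, at four levels.

The saddle point and the minima on both sides were optimised at B3LYP-D3(BJ)/def2-SVP. The setting, unless another is named: electronic energy, B3LYP-D3(BJ)/def2-SVP, the gas phase, with a barrier measured from the reactant at its lowest located minimum. On these geometries the calculation finds a barrier of 6.0 kcal/mol above the reactant at its lowest located minimum, in electronic energy at B3LYP-D3(BJ)/def2-SVP in the gas phase. For the whole step it arrives at a -54.5 kcal/mol reaction energy between the reactant and the product, each at its lowest located minimum, in electronic energy at B3LYP-D3(BJ)/def2-SVP in the gas phase.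

Each further level is a single-point energy on those same geometries, with no new optimisation of its own. The series opens with ωB97X-D/def2-SVP, which changes the functional and keeps the basis set of the geometry's own level. What does it give for the two quantities? The step carries a barrier of 5.8 kcal/mol above the reactant at its lowest located minimum, in electronic energy at ωB97X-D/def2-SVP//B3LYP-D3(BJ)/def2-SVP in the gas phase. Beside that barrier stands a -61.9 kcal/mol reaction energy between the reactant and the product, each at its lowest located minimum, in electronic energy at ωB97X-D/def2-SVP//B3LYP-D3(BJ)/def2-SVP in the gas phase. From B3LYP-D3(BJ)/def2-SVP to ωB97X-D/def2-SVP//B3LYP-D3(BJ)/def2-SVP the barrier, counted from the reactant at its lowest located minimum, moves by 0.2 kcal/mol: the two values count as about the same; both barriers are in electronic energy in the gas phase.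

The functional stays in place for the next entry, ωB97X-D/def2-TZVP, and the basis set changes. Here the computed step has a barrier of 5.4 kcal/mol above the reactant at its lowest located minimum, in electronic energy at ωB97X-D/def2-TZVP//B3LYP-D3(BJ)/def2-SVP in the gas phase. The closure comes with a -61.1 kcal/mol reaction energy between the reactant and the product, each at its lowest located minimum, in electronic energy at ωB97X-D/def2-TZVP//B3LYP-D3(BJ)/def2-SVP in the gas phase. From B3LYP-D3(BJ)/def2-SVP to ωB97X-D/def2-TZVP//B3LYP-D3(BJ)/def2-SVP the barrier, counted from the reactant at its lowest located minimum, moves by 0.6 kcal/mol: the two values count as about the same; both barriers are in electronic energy in the gas phase.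

The series closes with ωB97X-D/6-311+G(d,p), the same functional with a basis set of another name. The calculation assigns the step a barrier of 4.8 kcal/mol above the reactant at its lowest located minimum, in electronic energy at ωB97X-D/6-311+G(d,p)//B3LYP-D3(BJ)/def2-SVP in the gas phase. Its energy balance is a -61.7 kcal/mol reaction energy between the reactant and the product, each at its lowest located minimum, in electronic energy at ωB97X-D/6-311+G(d,p)//B3LYP-D3(BJ)/def2-SVP in the gas phase. From B3LYP-D3(BJ)/def2-SVP to ωB97X-D/6-311+G(d,p)//B3LYP-D3(BJ)/def2-SVP the barrier, counted from the reactant at its lowest located minimum, falls by 1.2 kcal/mol; both barriers are in electronic energy in the gas phase.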